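Let us start with what is drawn: `[BH3-:1][NH3+:4].C1COC(C[CH:5]=[O:8])O1>>[BH2:1][NH2:4].C1COC(C[CH2:5][OH:8])O1`. What sits on the reacting atoms? In the left-hand partner, B1 bears three hydrogens, H1 among them, and it is bonded to N4, which also bears three hydrogens, H4 among them. B1 carries a formal negative charge and N4 a formal positive one, so the two formal charges stand on neighbouring atoms. Now the second partner, `[O:8]=[CH:5]CC1OCCO1`. You are looking at an aldehyde: C5 bears one hydrogen and a methylene group, and it is double-bonded to O8. That methylene group leads to a carbon of a five-membered ring, which holds two oxygens and two further carbons. This ring carbon stands between both oxygens, so the ring is a cyclic acetal, a dioxolane. Its atoms carry no labels, and you find the ring unchanged on the right-hand side.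

What has to happen to get across the arrow? Compare the two sides atom by atom. Where does H1 end up? It has left B1 and is bonded to C5. Where does H4 end up? It has left N4 and is bonded to O8. So you count two bonds that break and two that form, and the hydrogens arrive at neighbouring atoms, C5 and O8, having come from neighbouring atoms, B1 and N4. The aldehyde has become an alcohol, `[OH:8][CH2:5]CC1OCCO1`, with a hydroxyl group on C5, which now carries two hydrogens. The other product, `[BH2:1][NH2:4]`, keeps B1 and N4 joined, with two hydrogens on each, and its drawing shows neither formal charge. One molecule gives up a pair of hydrogens and the other takes them up. How high is the barrier to this exchange?

No structure was relaxed in a solvent: each number there rests on single points at the gas-phase geometries and is set against the gas phase; energies are electronic, at B3LYP-D3(BJ)/def2-SVP, the barrier counted from the complex of the two partners; 0.5 kcal/mol or less counts as about the same. For this step the calculation finds a barrier of 11.4 kcal/mol in the gas phase. Acetonitrile raises the barrier by 3.3 kcal/mol in the conductor-like model and raises it by 5.0 kcal/mol in SMD. Toluene raises the barrier by 1.9 kcal/mol in the conductor-like model and raises it by 2.4 kcal/mol in SMD. Acetonitrile leaves the barrier 1.4 kcal/mol above where toluene leaves it, both in the conductor-like model. Charges are IAO charges. The named atoms are B1, N4, C5, O8 and the two hydrogens H4 and H1: H4-N4 and B1-H1 break, H4-O8 and H1-C5 form, and C5-O8 drops to a single bond. The named atoms bear 0.12 e less charge, whatever its sign, at the transition state than at the reactant end of the path. In every 100 steps computed alike whose named atoms bear over 0.10 e less charge, signs aside, at the transition state, acetonitrile in the conductor-like model lowers the barrier in 31, raises it in 33 and leaves it about the same in 36: this step belongs to the 33 with the higher barrier; in SMD acetonitrile raises this step's barrier.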